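Step notes, starting from the drawing: `C[C:5](=[CH2:3])[C:1](F)=[CH2:4].CC/[CH:6]=[N:2]/C>>CC[C@H:6]1[CH2:4][C:1](F)=[C:5](C)[CH2:3][N:2]1C`. C1 carries a fluorine and C5 a methyl group, while C3 and C4 are bare methylene ends. On the other partner, C6 carries an ethyl group and N2 a methyl group. C4-C6 forms and C3-N2 forms, which closes a ring of six atoms in the drawn product. C1-C5 rises to a double bond. C4-C1 drops to a single bond, C5-C3 drops to a single bond and C6-N2 drops to a single bond.

As drawn, from left to right, this step is a hetero-Diels-Alder reaction of a diene with a heterodienophile.

How high is the climb? From the structures alone, one would expect a thermal pericyclic process. The forecaster judged the imine neutral and unactivated, and it expected only a mild bias from the fluorine and the methyl group on the diene. The forecaster reasoned that the lone pair and the methyl group on nitrogen would make the imine a poorer partner than a typical one. The forecaster expected the barrier to reflect the lost conjugation of the diene. For the overall energy, the forecaster thought carbon-nitrogen bonds weaker than carbon-carbon ones, so it expected somewhat less energy released than in an all-carbon case. The forecaster judged the fluorine on the ring alkene and the alkene's three carbon substituents mildly favourable.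

What follows is electronic energy at ωB97M-V/def2-TZVP on geometries from B3LYP-D3(BJ)/def2-SVP in the gas phase, with each barrier counted from the separated molecules, wherever nothing else is named. In the calculation, the saddle point stands at a 25.1 kcal/mol barrier at ωB97M-V/def2-TZVP//B3LYP-D3(BJ)/def2-SVP in the gas phase, in electronic energy, above the separated molecules. The blind forecast of 29.0 kcal/mol for the barrier in electronic energy above the separated molecules at ωB97M-V/def2-TZVP//B3LYP-D3(BJ)/def2-SVP in the gas phase was 3.9 kcal/mol too high.

Now the kinds of energy, one at a time. Zero-point energy is the vibrational energy that a molecule keeps even in its lowest vibrational level. With that term included, the calculation has a 26.7 kcal/mol barrier at ωB97M-V/def2-TZVP//B3LYP-D3(BJ)/def2-SVP in the gas phase, in electronic energy with zero-point energy, above the separated molecules. The barrier, counted from the separated molecules, rises by 1.6 kcal/mol when electronic energy with zero-point energy takes the place of electronic energy at B3LYP-D3(BJ)/def2-SVP in the gas phase. Enthalpy comes next, with a 26.1 kcal/mol barrier at ωB97M-V/def2-TZVP//B3LYP-D3(BJ)/def2-SVP in the gas phase, in enthalpy, above the separated molecules. Free energy brings a 39.9 kcal/mol barrier at ωB97M-V/def2-TZVP//B3LYP-D3(BJ)/def2-SVP in the gas phase, in free energy (harmonic, 1 atm), above the separated molecules. The barrier, counted from the separated molecules, rises by 14.8 kcal/mol when free energy (harmonic, 1 atm) takes the place of electronic energy at B3LYP-D3(BJ)/def2-SVP in the gas phase. Another treatment of the low modes gives a 40.3 kcal/mol barrier at ωB97M-V/def2-TZVP//B3LYP-D3(BJ)/def2-SVP in the gas phase, in free energy (low modes after Grimme, 1 atm), above the separated molecules. Another standard state gives a 38.0 kcal/mol barrier at ωB97M-V/def2-TZVP//B3LYP-D3(BJ)/def2-SVP in the gas phase, in free energy (harmonic, 1 M), above the separated molecules. With both changes, the figure is a 38.4 kcal/mol barrier at ωB97M-V/def2-TZVP//B3LYP-D3(BJ)/def2-SVP in the gas phase, in free energy (low modes after Grimme, 1 M), above the separated molecules.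

Next comes the level of theory. Keeping the structures of the saddle point and of the minima on both sides as B3LYP-D3(BJ)/def2-SVP gave them, the barrier in electronic energy above the separated molecules in the gas phase is 19.0 kcal/mol at B3LYP-D3(BJ)/def2-SVP, 24.2 kcal/mol at M06-2X/def2-TZVP, 20.1 kcal/mol at PBE0-D3(BJ)/def2-TZVP, 25.6 kcal/mol at ωB97X-D/def2-TZVP and 25.1 kcal/mol at ωB97M-V/def2-TZVP. Shift by shift, with B3LYP-D3(BJ)/def2-SVP as the reference, PBE0-D3(BJ)/def2-TZVP//B3LYP-D3(BJ)/def2-SVP gives a barrier, counted from the separated molecules, that is 1.1 kcal/mol higher, in electronic energy in the gas phase. Likewise, with B3LYP-D3(BJ)/def2-SVP as the reference, M06-2X/def2-TZVP//B3LYP-D3(BJ)/def2-SVP gives a barrier, counted from the separated molecules, that is 5.2 kcal/mol higher, in electronic energy in the gas phase. And with B3LYP-D3(BJ)/def2-SVP as the reference, ωB97X-D/def2-TZVP//B3LYP-D3(BJ)/def2-SVP gives a barrier, counted from the separated molecules, that is 6.6 kcal/mol higher, in electronic energy in the gas phase.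

Last, where the step leads. The reference level has a reaction energy of -31.7 kcal/mol at B3LYP-D3(BJ)/def2-SVP in the gas phase, in electronic energy, between the minima at the two ends of the path. The path ends with a reaction energy of -31.8 kcal/mol at ωB97M-V/def2-TZVP//B3LYP-D3(BJ)/def2-SVP in the gas phase, in electronic energy, between the minima at the two ends of the path. The separated molecules show a reaction energy of -33.1 kcal/mol at ωB97M-V/def2-TZVP//B3LYP-D3(BJ)/def2-SVP in the gas phase, in electronic energy, between the separate, relaxed molecules of the two sides. The blind forecast of -35.0 kcal/mol for the reaction energy in electronic energy between the separate, relaxed molecules of the two sides at ωB97M-V/def2-TZVP//B3LYP-D3(BJ)/def2-SVP in the gas phase was 1.9 kcal/mol too low, which counts as a hit.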